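`C[C:3](=O)[NH:7][NH:4][CH:8](C)[NH2:5]`

Let us write up what has to happen, bond by bond. C3-N5 forms. C8-N5 breaks. N7-C3 breaks. N4-N7 goes from single to double. That is the whole list as the drawings have it, and here is the step with its labels: `C[C:3](=O)[NH:7][NH:4][CH:8](C)[NH2:5]>>[H]/[N:7]=[NH+:4]/[CH-:8]C.C[C:3](=O)[NH2:5]`.

We read the reactant `C[C:3](=O)[NH:7][NH:4][CH:8](C)[NH2:5]` from left to right. The acetyl carbon C3 is bonded to N7, N7 to N4, N4 to C8, and C8 carries both a methyl group and the amino nitrogen N5. So N5 leaves C8 and ends up on C3, and the acetyl group lets go of N7. One product is the amide `C[C:3]([NH2:5])=O`, with N5 now on the carbonyl carbon. The other is `[H]/[N:7]=[NH+:4]/[CH-:8]C`, drawn with a positive formal charge on N4 and a negative one on C8, and with a double bond between N7 and N4.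

Now we trace the reacting atoms round: C3, N7, N4, C8, N5, and back to C3 through the new bond. At the saddle point these atoms form a ring of five. The saddle point and the minima on both sides of it are optimised at B3LYP-D3(BJ)/def2-SVP; every other level we bring in is a single point on those geometries.

Two things are open. How high is the climb to this saddle point? And how much does that number move when we change the level?

Before any energy goes on the board, we fix our convention: energies are given in electronic energy at B3LYP-D3(BJ)/def2-SVP in the gas phase, unless something else is named, and a barrier is counted from the minimum at the reactant end of the path.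

We take the shifts before the barriers themselves. For the dispersion term, the calculation tells us that at B3LYP-D3(BJ)/def2-SVP, in electronic energy, the D3(BJ) dispersion term lowers the barrier, counted from the minimum at the reactant end of the path, by 1.5 kcal/mol. Next we turn to the third level, and the calculation tells us that going from B3LYP-D3(BJ)/def2-SVP to ωB97M-V/def2-TZVP//B3LYP-D3(BJ)/def2-SVP, in electronic energy in the gas phase, raises the barrier, counted from the minimum at the reactant end of the path, by 1.3 kcal/mol.

Now we come to the barriers themselves, and the calculation tells us that on the geometries optimised at B3LYP-D3(BJ)/def2-SVP, the saddle point's and those of the minima on both sides, the barrier in electronic energy above the minimum at the reactant end of the path in the gas phase comes to 52.4 kcal/mol at B3LYP-D3(BJ)/def2-SVP, 53.9 kcal/mol at B3LYP/def2-SVP and 53.7 kcal/mol at ωB97M-V/def2-TZVP.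

What does the step cost from one end of the path to the other? At the geometry's own level the calculation gives a reaction energy of 22.6 kcal/mol in electronic energy between the minima at the two ends of the path at B3LYP-D3(BJ)/def2-SVP in the gas phase. With the dispersion term left out it gives a reaction energy of 21.5 kcal/mol in electronic energy between the minima at the two ends of the path at B3LYP/def2-SVP//B3LYP-D3(BJ)/def2-SVP in the gas phase. At the third level it gives a reaction energy of 26.7 kcal/mol in electronic energy between the minima at the two ends of the path at ωB97M-V/def2-TZVP//B3LYP-D3(BJ)/def2-SVP in the gas phase.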